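Notes to self on the methoxy shift `C[O:8][C:5](=[O:7])/[C:4](N)=[CH:6]\O>>C[O:8][C@H:6](O)[C:4](N)=[C:5]=[O:7]`. What the forecaster could see: the two drawn structures, the list of bonds that change, the level and the medium. What it could not see: any number from the calculation.

Reading the structures. In `C[O:8][C:5](=[O:7])/[C:4](N)=[CH:6]\O` the methoxy oxygen O8 sits on the ester carbon C5, and C4 carries the amino group. C6 carries a hydrogen and the hydroxyl group. In `C[O:8][C@H:6](O)[C:4](N)=[C:5]=[O:7]` O8 sits on C6. So C6-O8 forms and C5-O8 breaks. C4-C6 drops to a single bond, and C5-C4 rises to a double bond. The atoms C5, C4, C6 and O8 make a ring of four atoms at the transition state.

The forecast, retold. The forecaster reasoned that O8 would have to be partly bonded to both carbons at once in an awkward four-membered arrangement. It reasoned that nothing in the molecule would pay for this, so the barrier should be high. The forecaster thought the amino group would help somewhat by pushing electron density toward the carbon chain and easing the departure of O8. The forecaster judged that the hydroxyl-bearing carbon would not welcome an incoming oxygen. It expected the product to lie above the reactant in energy, and it inferred that the transition state should therefore sit toward the product side. From that the forecaster pictured a breaking bond stretched a long way, and it expected the forming bond to be slightly shorter than the breaking one.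

Now the calculation, geometry to begin with. The calculation locates a saddle point with a single imaginary frequency of 451i cm-1, and the path has a single stage. For the forming bond the calculation gives C6-O8 at 2.02 Å at the transition state, against C6-O8 at 1.40 Å at the product end of the path. On this length: the blind forecast of 1.92 Å for C6-O8 at the transition state was 0.10 Å too short, which counts as a hit. For the breaking bond the calculation gives C5-O8 at 1.52 Å, against C5-O8 at 1.38 Å at the reactant end of the path. On this length: the blind forecast of 1.98 Å for C5-O8 at the transition state was 0.46 Å too long.

Next question: how far have the bonds come at the saddle point? A convention for this: by bond order is meant the Wiberg bond order in the IAO basis, by charge the IAO charge, at B3LYP-D3(BJ)/def2-SVP. According to the calculation, C6-O8 stands at 33% of its change in bond order at the transition state, and C5-O8 stands at 28% of its change in bond order. The calculation also gives that on average the two forming and breaking bonds stand at 31% of their change in bond order. On the position of the transition state: the blind forecast that the transition state would be late does not hold: this is an early transition state.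

Energies come at the end of these notes. Convention: barriers are counted from the minimum at the reactant end of the path; unless something else is named they are given in electronic energy, in the gas phase, at ωB97M-V/def2-TZVP//B3LYP-D3(BJ)/def2-SVP. Between the ends of the path the calculation gives a 30.2 kcal/mol reaction energy in electronic energy between the minima at the two ends of the path at ωB97M-V/def2-TZVP//B3LYP-D3(BJ)/def2-SVP in the gas phase. For the climb the calculation gives a 61.1 kcal/mol barrier in electronic energy above the minimum at the reactant end of the path at ωB97M-V/def2-TZVP//B3LYP-D3(BJ)/def2-SVP in the gas phase. On the barrier: the blind forecast of 44.0 kcal/mol for the barrier in electronic energy above the minimum at the reactant end of the path at ωB97M-V/def2-TZVP//B3LYP-D3(BJ)/def2-SVP in the gas phase was 17.1 kcal/mol too low.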